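`O=[N+]([O-])c1cccc(/[CH:9]=[CH:6]\[O:7][CH2:3][CH:4]=[CH2:1])c1`

Q: When someone quotes the barrier of this step, which number do they mean?

A: Start with the drawing. C9 carries a benzene ring with a nitro group meta to that carbon, and C9 is double-bonded to C6. C6 carries O7, and O7 carries the allyl chain C3, C4, C1, which stops at a methylene end on C1. Here is the step: `O=[N+]([O-])c1cccc(/[CH:9]=[CH:6]\[O:7][CH2:3][CH:4]=[CH2:1])c1>>O=[N+]([O-])c1cccc([C@H:9]([CH2:1][CH:4]=[CH2:3])[CH:6]=[O:7])c1`.

As drawn, from left to right, this step is a Claisen-type [3,3]-sigmatropic rearrangement of an allyl vinyl or allyl aryl ether, sulfide or amine.

C9-C1 forms and O7-C3 breaks. C6-O7 rises to a double bond and C3-C4 rises to a double bond, while C9-C6 drops to a single bond and C4-C1 drops to a single bond. At the transition state the reacting atoms form a ring of six atoms, in a boat shape.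

The forecaster reasoned that this exchange of bonds would be a strongly favourable trade. It thought the lost conjugation between the enol ether and the aryl ring would take back some of the gain, and it still expected a clearly downhill step. The forecaster reasoned that the aryl group on C9 should lower the barrier of a simple allyl vinyl ether. The nitro group should add a little extra help. A boat path should cost extra against a chair. The forecaster concluded that these effects would balance.

To put a number on it, note that what follows is electronic energy at ωB97M-V/def2-TZVP on geometries from B3LYP-D3(BJ)/def2-SVP in the gas phase, with each barrier counted from the reactant at its lowest located minimum, wherever nothing else is named. The calculation finds a barrier that comes to 36.8 kcal/mol above the reactant at its lowest located minimum, in electronic energy at ωB97M-V/def2-TZVP//B3LYP-D3(BJ)/def2-SVP in the gas phase. The blind forecast of 30.0 kcal/mol for the barrier in electronic energy above the reactant at its lowest located minimum at ωB97M-V/def2-TZVP//B3LYP-D3(BJ)/def2-SVP in the gas phase lies 6.8 kcal/mol under the calculated value.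

That figure is only the first of several. Every molecule keeps vibrating even in its lowest state, and zero-point energy is the energy of that residual motion. With this term included, the step shows a barrier that comes to 35.1 kcal/mol above the reactant at its lowest located minimum, in electronic energy with zero-point energy at ωB97M-V/def2-TZVP//B3LYP-D3(BJ)/def2-SVP in the gas phase. Enthalpy comes next, with a barrier that comes to 34.8 kcal/mol above the reactant at its lowest located minimum, in enthalpy at ωB97M-V/def2-TZVP//B3LYP-D3(BJ)/def2-SVP in the gas phase. Free energy then brings a barrier that comes to 36.6 kcal/mol above the reactant at its lowest located minimum, in free energy (harmonic, 1 atm) at ωB97M-V/def2-TZVP//B3LYP-D3(BJ)/def2-SVP in the gas phase. Treating the low modes differently yields a barrier that comes to 35.9 kcal/mol above the reactant at its lowest located minimum, in free energy (low modes after Grimme, 1 atm) at ωB97M-V/def2-TZVP//B3LYP-D3(BJ)/def2-SVP in the gas phase. Changing the standard state leaves us with a barrier that comes to 36.6 kcal/mol above the reactant at its lowest located minimum, in free energy (harmonic, 1 M) at ωB97M-V/def2-TZVP//B3LYP-D3(BJ)/def2-SVP in the gas phase. Its partner with the low-mode treatment is a barrier that comes to 35.9 kcal/mol above the reactant at its lowest located minimum, in free energy (low modes after Grimme, 1 M) at ωB97M-V/def2-TZVP//B3LYP-D3(BJ)/def2-SVP in the gas phase.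

The starting point of the count can change as well. Counting from this path's own end, the calculation shows a barrier that comes to 32.3 kcal/mol above the minimum at the reactant end of the path, in electronic energy at ωB97M-V/def2-TZVP//B3LYP-D3(BJ)/def2-SVP in the gas phase.

Now to where the step leads. The path ends with a -17.6 kcal/mol reaction energy between the minima at the two ends of the path, in electronic energy at ωB97M-V/def2-TZVP//B3LYP-D3(BJ)/def2-SVP in the gas phase. The geometry method records a -15.6 kcal/mol reaction energy between the minima at the two ends of the path, in electronic energy at B3LYP-D3(BJ)/def2-SVP in the gas phase. The overall step shows a -14.6 kcal/mol reaction energy between the reactant and the product, each at its lowest located minimum, in electronic energy at ωB97M-V/def2-TZVP//B3LYP-D3(BJ)/def2-SVP in the gas phase. The blind forecast of -17.0 kcal/mol for the reaction energy in electronic energy between the reactant and the product, each at its lowest located minimum at ωB97M-V/def2-TZVP//B3LYP-D3(BJ)/def2-SVP in the gas phase lies 2.4 kcal/mol under the calculated value.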